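What sits on the reacting atoms? The step as drawn is `COC(=O)[c:1]1[n:11][cH:5][cH:6][n:4][n:10]1.C[C:2](C=O)=[CH2:9]>>COC(=O)[C@:1]12[N:11]=[CH:5][C@H:6]([N:4]=[N:10]1)[CH2:9][C@:2]2(C)C=O`. In the ring of `COC(=O)[c:1]1[n:11][cH:5][cH:6][n:4][n:10]1`, C1 carries the ester group and stands between N10 and N11. C6 carries one hydrogen and stands next to N4 and C5. In `[CH2:9]=[C:2](C)C=O`, C2 carries a methyl group and a formyl group, and C9 is a methylene end. Two bonds form, C1-C2 and C6-C9. Read across the arrow, N10-N4 rises to a double bond and N11-C5 rises to a double bond, while C2-C9 drops to a single bond. In `COC(=O)[C@@:1]12[N:11]=[CH:5][C@@H:6]([CH2:9][C@:2]1(C)C=O)[N:4]=[N:10]2`, N10 and N4 form a bridge between C1 and C6. As drawn, from left to right, this step is a Diels-Alder reaction of an azine with an alkene.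

What should one make of this from the drawing alone? The forecaster reasoned that both partners were electron-poor, and that this mismatch would raise the barrier. It argued that the substituents on C1 and C2 would raise it further. The forecaster expected C6-C9 to change first, with C1-C2 lagging and closing on the descent. It reasoned that C6-C9 would join a ring methine to a methylene end, and it mistook C9 for the end of the alkene best able to give up electron density, though the formyl group makes C9 the electrophilic end. The transition state should be central. The forecaster concluded that one transition state would carry the path in one stage, with no intermediate plateau.

What follows is electronic energy at B3LYP-D3(BJ)/def2-SVP in the gas phase wherever nothing else is named, with each barrier counted from the complex of the two partners. Bond orders are Wiberg bond orders in the IAO basis.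

How far apart are C1 and C2 here, and C6 and C9? 3% into the stretch of the path in which the bonds change, the electronic energy at B3LYP-D3(BJ)/def2-SVP in the gas phase stands at 8.8 kcal/mol above the complex of the two partners; C1-C2 is 2.76 Å long (bond order 0.04), C6-C9 is 2.54 Å long (0.07).

Where does the transition state lie? The transition state comes at 47% of the stretch of the path in which the bonds change. The blind forecast that the transition state would be central holds: judged by how far the bond changes have come at the transition state, 41% on average (under 40% early, over 60% late), the transition state is central; the per cent of the stretch says where it lies on the way, which is another measure.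

How high is the climb to it? The climb comes out as a 24.4 kcal/mol barrier in electronic energy above the complex of the two partners at ωB97M-V/def2-TZVP//B3LYP-D3(BJ)/def2-SVP in the gas phase. Set beside it stands a 21.4 kcal/mol barrier in electronic energy above the complex of the two partners at B3LYP-D3(BJ)/def2-SVP in the gas phase. The blind forecast of 27.0 kcal/mol for the barrier in electronic energy above the complex of the two partners at B3LYP-D3(BJ)/def2-SVP in the gas phase lies 5.6 kcal/mol over the calculated value.

Do C6-C9 and C1-C2 change together, or one after the other? The blind forecast that C6-C9 would change before C1-C2 along the path holds: along the path C1-C2 lags behind C6-C9. And by how much? C6-C9 is half changed at 45% of the stretch of the path in which the bonds change, and C1-C2 is half changed at 66% of that stretch. Turning to the form of the path, the blind forecast that the path would run in one stage holds: along the path the bonds change in one stage.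

And where do C1-C2 and C6-C9 stand further on? 96% into the stretch of the path in which the bonds change, the electronic energy at B3LYP-D3(BJ)/def2-SVP in the gas phase stands at 3.9 kcal/mol above the complex of the two partners; C1-C2 is 1.77 Å long (bond order 0.77), C6-C9 is 1.57 Å long (0.93). The point at 96% of that stretch is not the path's end: its energy stands 4.8 kcal/mol above the minimum at the product end of the path. The step comes with a reaction energy in electronic energy between the minima at the two ends of the path at B3LYP-D3(BJ)/def2-SVP in the gas phase that comes to -0.9 kcal/mol. For steps of this kind the more reliable ωB97M-V/def2-TZVP puts the reaction energy about 6 kcal/mol lower than B3LYP-D3(BJ)/def2-SVP does, which would make it about -7 kcal/mol for this step.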